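One bond has to be made and one broken in `C[N+:2](C)([C@@H:8](c1ccccc1F)[CH:4]=[CH2:6])[O-:5]>>C[N:2](C)[O:5][CH2:6]/[CH:4]=[CH:8]/c1ccccc1F`: C6-O5 forms and C8-N2 breaks. Start with the left-hand side. N2 carries two methyl groups, the oxygen O5 and the carbon C8, and it bears a formal positive charge. O5 has one bond, to N2, and a formal negative charge. The starting material is thus an amine oxide, with the two formal charges on neighbouring atoms. C8 is a stereocentre as drawn, and its four partners are N2, a hydrogen, a benzene ring and a vinyl group. The ring has six carbons and bears a fluorine on the carbon next to the one joined to C8. The vinyl group is C4 and C6, with C6 as the methylene end.

Now read across to the right-hand side, `C[N:2](C)[O:5][CH2:6]/[CH:4]=[CH:8]/c1ccccc1F`. O5 has two bonds there, one to nitrogen and one to C6. N2 has three, to the two methyl groups and to O5, and neither atom bears a formal charge. The nitrogen-oxygen bond stays in place, and the methyl groups and the ring come through untouched. The three-carbon chain C8, C4, C6 is attached at its other end in the product: it starts out on nitrogen through C8 and finishes on oxygen through C6. The double bond has to shift along that chain: C6-C4 drops to a single bond, and C4-C8 rises to a double bond. C8 finishes as an alkene carbon with the ring and one hydrogen, so the stereocentre of the reactant is gone. The new double bond is drawn trans, with the ring and C6 on opposite sides of it.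

In the calculation this is one step, with one saddle point between two minima. How high is that saddle point?

Each number in a solvent rests on single points at the gas-phase geometries, in electronic energy at B3LYP-D3(BJ)/def2-SVP, and is set against the gas phase; the barrier is counted from the minimum at the reactant end of the path; up to 0.5 kcal/mol counts as about the same. The calculation gives a barrier of 2.3 kcal/mol in the gas phase. With the conductor-like model, acetonitrile raises the barrier by 2.4 kcal/mol; toluene raises it by 1.2 kcal/mol. With SMD, acetonitrile raises the barrier by 1.5 kcal/mol; toluene raises it by 0.5 kcal/mol: the second counts as about the same as in the gas phase. Between the conductor-like model and SMD the barrier differs most for acetonitrile: by 0.9 kcal/mol, SMD's being the lower. Charges are IAO charges. The labelled atoms are the nitrogen N2, the oxygen O5 and the three carbons C8, C4 and C6 as drawn; at them C6-O5 forms, C8-N2 breaks, C4-C8 rises to a double bond and C6-C4 drops to a single bond. Signs aside, the labelled atoms bear 0.15 e less charge at the transition state than at the reactant end of the path. In every 100 steps computed alike whose labelled atoms bear over 0.10 e less charge, signs aside, at the transition state, acetonitrile in the conductor-like model lowers the barrier in 31, raises it in 33 and leaves it about the same in 36: this step belongs to the 33 with the higher barrier; in SMD acetonitrile raises this step's barrier. For steps of this kind the more reliable ωB97M-V/def2-TZVP puts the gas-phase barrier about 11 kcal/mol higher than B3LYP-D3(BJ)/def2-SVP does, which would make it about 13 kcal/mol for this step.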